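Look at this step with me: `c1cc([C:7](c2ccoc2)=[CH:1][CH2:3][N:4]=[N+:8]=[N-:2])co1>>c1cc([C:7](c2ccoc2)([N:2]=[N+:8]=[N-:4])[CH:1]=[CH2:3])co1`. As drawn, from left to right, this step is a [3,3]-sigmatropic shift of an allylic azide (Winstein rearrangement).

The bonds to account for are these: N2-C7 forms and N4-C3 breaks. What do you have on the left? You have a chain of three carbons, C7, C1 and C3, with a double bond between C7 and C1. C3 is a methylene carbon bonded to C1 and to N4, and C1 carries one hydrogen. C7 carries no hydrogen; its two remaining bonds go to two furan rings, each a five-membered ring of four carbons and one oxygen, and each joined through a carbon with no direct bond to the ring oxygen. The azide runs N4, N8, N2, with a formal plus charge on N8 and a formal minus charge on N2. Which nitrogen ends up on C7? It is N2, the end atom of the azide, while N4 leaves C3. What becomes of the carbon chain? C1-C7 drops to a single bond, and C3-C1 rises to a double bond. On the right, C7 is bonded to N2, to C1 and to one carbon of each furan ring, and C3 is the methylene end of a terminal alkene. N4 is now the free end of the azide, and the formal minus charge stands on it.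

As its zero a barrier has the reactant at its lowest located minimum; a solvent model enters by single points alone, on the geometries optimised in the gas phase; barriers are told in electronic energy, at B3LYP-D3(BJ)/def2-SVP. This step has a barrier of 27.1 kcal/mol in the gas phase and one of 24.8 kcal/mol in a conductor-like polarizable continuum model of acetonitrile, a shift of -2.3 kcal/mol with the change of medium. With 140 steps of this class counted, this change of medium moves the barrier by -1.7 kcal/mol in the median; -2.6 kcal/mol to -0.7 kcal/mol covers eight of ten steps; this step is one of the counted; it lies within that span. Should a further step of the class come up, its barrier in the gas phase less 1.7 kcal/mol stands for the one in the conductor-like model of acetonitrile; the margin on that is 1.0 kcal/mol, the span's greatest distance from the median; the margin tells how well the one medium's barrier can stand in for the other's, nothing on the continuum model's accuracy; with 1.0 kcal/mol of margin on 1.7 kcal/mol, eight cases of ten share the sign of the shift, while its size runs from -2.6 kcal/mol to -0.7 kcal/mol. This step's barrier by the rule is 27.1 kcal/mol less 1.7 kcal/mol, which is 25.4 kcal/mol; computed in the conductor-like model of acetonitrile, the barrier is 24.8 kcal/mol, a distance of 0.6 kcal/mol, inside the margin; with nothing taken off the gap would be 2.3 kcal/mol.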